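`C[C@@H:3]1[CH:9]=[C:5](c2cccc(C#N)c2)[CH2:4][N:8]=[N:7]1`

The reactant is a six-membered ring that holds two adjacent nitrogen atoms and four carbon atoms. N7 and N8 are joined by a double bond. N7 is bonded to C3, which carries a methyl group and one hydrogen and is the only stereocentre of the molecule. N8 is bonded to C4, a methylene group with no substituent. The next ring atoms are C9, bonded to C3, and C5, bonded to C4; C9 and C5 are joined by the ring's carbon-carbon double bond. C9 carries one hydrogen, and C5 carries a phenyl ring with a cyano group in the meta position. The methyl group thus stands on a carbon bonded to nitrogen, and the aryl group stands on C5, next to C4.

The reaction as drawn is `C[C@@H:3]1[CH:9]=[C:5](c2cccc(C#N)c2)[CH2:4][N:8]=[N:7]1>>C/[CH:3]=[CH:9]\[C:5](c1cccc(C#N)c1)=[CH2:4].[N:8]#[N:7]`. As drawn, from left to right, this step is a retro-Diels-Alder loss of dinitrogen from a 3,6-dihydropyridazine to a diene. Two bonds break, C3-N7 and C4-N8, and N8 and N7 leave as dinitrogen, drawn with a triple bond. In the diene, C3-C9 rises to a double bond, C5-C4 rises to a double bond, and C9-C5 drops to a single bond. On the product side the ring is open: C3, C9, C5 and C4 form a chain, with the methyl group on C3 and the aryl group on C5. The cyano group, the aryl ring and the methyl group stay as drawn on both sides.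

Charges are IAO charges and bond orders are Wiberg bond orders in the IAO basis. Unless something else is named, an energy here is an electronic energy at B3LYP-D3(BJ)/def2-SVP in the gas phase, and a barrier is counted from the minimum at the reactant end of the path. The path runs in one stage. The bonds to look at are C3-N7 and C4-N8. 25% into the stretch of the path in which the bonds change, the electronic energy at B3LYP-D3(BJ)/def2-SVP in the gas phase stands at 11.7 kcal/mol above the minimum at the reactant end of the path; C3-N7 is 1.82 Å long (bond order 0.63), C4-N8 is 1.75 Å long (0.69). Where does the transition state lie? The transition state comes at 32% of the stretch of the path in which the bonds change. How far have the bond changes come there? Judged by how far the bond changes have come at the transition state, 42% on average (under 40% early, over 60% late), the transition state is central; the per cent of the stretch says where it lies on the way, which is another measure. How high is the barrier? The calculation gives a barrier of 12.5 kcal/mol in electronic energy above the minimum at the reactant end of the path at B3LYP-D3(BJ)/def2-SVP in the gas phase, and beside it stands a barrier of 16.0 kcal/mol in electronic energy above the minimum at the reactant end of the path at ωB97M-V/def2-TZVP//B3LYP-D3(BJ)/def2-SVP in the gas phase. Then C3-N7 and C4-N8 are again the bonds to look at. 96% into the stretch of the path in which the bonds change, the electronic energy at B3LYP-D3(BJ)/def2-SVP in the gas phase stands at 17.1 kcal/mol below the minimum at the reactant end of the path; C3-N7 is 2.48 Å long (bond order 0.05), C4-N8 is 2.45 Å long (0.06). At 96% of that stretch the path is not yet at its end: the energy there lies 14.6 kcal/mol above the minimum at the product end of the path. The step has a reaction energy of -31.7 kcal/mol in electronic energy between the minima at the two ends of the path at B3LYP-D3(BJ)/def2-SVP in the gas phase.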